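`C[CH:4]1C/[C:1]1=N\O.O=[C:8]=[NH:9]`

What sits where, as drawn: C1 is the oxime carbon of a carbocycle, with a hydroxyl group on the oxime nitrogen, and its ring neighbour C4 carries a methyl group and one hydrogen; the partner is isocyanic acid, with C8 lying between the oxygen and N9, and a hydrogen on N9. The reaction as drawn is `C[CH:4]1C/[C:1]1=N\O.O=[C:8]=[NH:9]>>C[CH:4]1C/[C:1](=N\O)[NH:9][C:8]1=O`. The steps of one class all share one pattern of changing bonds between the same elements; in this step a carbon-carbon bond forms, a carbon-nitrogen bond forms, a carbon-carbon bond breaks and a carbon-nitrogen double bond becomes a single bond; the members are steps that start from two molecules, taken from a public data set and computed anew. For the class it counts which bonds change and which of them share an atom, nothing else in the molecules; no member has more than 10 non-hydrogen atoms. The third ring atom of the oxime is a methylene carbon, bonded to both C1 and C4. C4-C1 is the ring bond that breaks, so the three-membered ring opens. C4-C8 forms as a new bond from the methyl-bearing carbon to the central carbon of isocyanic acid, N9-C1 forms as a new bond to the oxime carbon, and N9-C8 drops to a single bond. At the saddle point the reacting atoms C1, C4, C8 and N9 form a ring of four atoms. The product `C[CH:4]1C/[C:1](=N\O)[NH:9][C:8]1=O` has a new five-membered ring, closed by C1, N9, C8, C4 and the methylene carbon. In it C8 is a carbonyl carbon bonded to C4 and N9, N9 is an amide nitrogen bearing its hydrogen and bonded to C1, and C1 is an oxime carbon bonded to N9. Both barriers are electronic energies in the gas phase, counted from the separated molecules, on geometries from B3LYP-D3(BJ)/def2-SVP. Between B3LYP/def2-SVP and B3LYP-D3(BJ)/def2-SVP this step's barrier moves by -6.3 kcal/mol: from 64.7 kcal/mol to 58.4 kcal/mol. Of its class 44 steps are computed alike: for them that move has a median of -6.8 kcal/mol, and eight of ten lie between -8.2 kcal/mol and -5.1 kcal/mol: this step lies inside that span. The barrier at B3LYP-D3(BJ)/def2-SVP of a next step computed alike is estimated by its barrier at B3LYP/def2-SVP with the class's median added, give or take 1.7 kcal/mol: of the steps counted, eight of ten or more bear that out. With nothing added this step's barriers at B3LYP/def2-SVP and at B3LYP-D3(BJ)/def2-SVP lie 6.3 kcal/mol apart; the sum with the median, 57.9 kcal/mol, is 0.5 kcal/mol off, within the allowance. This step is itself among the 44 steps counted.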